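The structure to read is `[N:5]1([C:9](=S)[S:2]CCn2c(ncc2[N+]([O-])=O)C)[CH2:4][CH2:6][CH:3]([CH2:1][CH2:8]1)[O:7]C(CN1CCCCC1)=O`. Begin at the imidazole ring, which carries a methyl group and a nitro group. From one ring nitrogen an ethylene chain runs to S2, and S2 is bonded to C9, which also holds a doubly bonded sulfur and N5. N5 belongs to a piperidine ring, N5-C4-C6-C3-C1-C8, closed by the C8-N5 bond. At C3 the ring holds O7, the ester oxygen, whose acyl arm leads through a methylene group to another piperidine ring. No bond forms or breaks: this is a piperidine ring passing out of its chair. The moving atoms are those of the ring bearing O7, and the arms on N5 and C3 ride along with them. The neural network potential OrbMol v2 produced the geometries and energies. Which way does O7 point at the start, what shape does the ring reach, how does the geometry at N5 and along C9-N5 respond, and what does the motion cost? The potential mimics ωB97M-V in def2-TZVPD. O7 on C3 is equatorial in the starting chair. A chair stands at the start and a boat-like form at the end. The total of the bond angles around N5 moves from about 355° through 360° at the saddle point to about 360°. The departure from flat about C9-N5 measures about 5° at the saddle point. Numbers mean gas-phase electronic energy, measured from the starting minimum. The ring leaves its chair over a barrier of 7.3 kcal/mol. A single initial conformer lies behind the barrier. The step ends 4.8 kcal/mol above its start. The boat-like form faces a return barrier of 2.5 kcal/mol. This is the first leg of a ring inversion; the way on to the other chair was not computed.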